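In `CC(C)[C:9]#[N+:3][N-:4][C:8](C1CC1)=[O:7]>>CC(C)[c:9]1[n:3][n:4][c:8](C2CC2)[o:7]1`, how far has the one new bond come when the saddle point is reached? As drawn, from left to right, this step is a ring closure of an N-acyl nitrile imine to a 1,3,4-oxadiazole.

On the left stands an open chain of C9, N3, N4, C8 and O7. C9 carries the isopropyl group and is joined to N3 by a triple bond. N3 bears a formal positive charge and N4 a formal negative charge. C8 carries the cyclopropyl group and is doubly bonded to O7. As drawn, one bond forms, C9-O7, and no bond breaks, so the two ends of the chain join into a five-membered ring. The drawing also rearranges bonds already present: C9-N3 goes from a triple to a double bond, N4-C8 gains double-bond character, and C8-O7 drops to a single bond. Several questions stand open. What happens to the charges on the two atoms that are being joined? How long is the new contact at the saddle point, and how much bond does it amount to? How do the three bonds of the chain keep pace with it? And how high is the climb?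

Bond orders are Wiberg bond orders in the IAO basis and charges are IAO charges, at B3LYP-D3(BJ)/def2-SVP. For the two atoms being joined, the calculation places a charge of 0.08 e on C9 at the reactant end of the path beside a charge of -0.49 e on O7. At the saddle point the same atoms carry a charge of 0.17 e on C9 at the transition state and a charge of -0.48 e on O7.

Now the new bond itself. The optimised saddle point has C9-O7 at 2.34 Å, set against C9-O7 at 1.37 Å at the product end of the path. Its electronic measure is a C9-O7 bond order of 0.20 at the transition state, and C9-O7 stands at 15% of its change in bond order. The chain bonds at this point show an N4-C8 bond order of 1.21, a C9-N3 bond order of 2.27 and a C8-O7 bond order of 1.61. On the position of this point between the open chain and the ring, the saddle point is early. Along the path the bonds change in one stage.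

The energies remain. The setting, unless another is named: free energy (harmonic, 1 M), ωB97M-V/def2-TZVP//B3LYP-D3(BJ)/def2-SVP, the gas phase, with a barrier measured from the reactant at its lowest located minimum. The climb to the saddle point comes out as a 6.8 kcal/mol barrier at ωB97M-V/def2-TZVP//B3LYP-D3(BJ)/def2-SVP in the gas phase, in free energy (harmonic, 1 M), above the reactant at its lowest located minimum. Where does the step end? The closed ring comes with a -34.7 kcal/mol reaction energy at ωB97M-V/def2-TZVP//B3LYP-D3(BJ)/def2-SVP in the gas phase, in free energy (harmonic, 1 M), between the reactant and the product, each at its lowest located minimum.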